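Which bonds change in the step `C[OH:3].[H]/N=[C:5](/C)[C:9](=C)N=C>>C=N[CH:9]=C.[H]/N=[C:5](/C)[O:3]C`, and how high is its barrier?

The bonds change in a ring of four reacting atoms at the saddle point, which runs O3, H3, C9, C5 and back to O3. In this step a carbon-hydrogen bond forms, a carbon-oxygen bond forms, a carbon-carbon bond breaks and a hydrogen-oxygen bond breaks; the steps of its class, steps that start from two molecules, taken from a public data set and computed anew, all share this pattern of bonds between the same elements. For the class it counts which bonds change and which of them share an atom, nothing else in the molecules; no member has more than 10 non-hydrogen atoms.

One reactant is methanol, `C[OH:3]`, in which O3 bears a methyl group and H3. The other reactant, `[H]/N=[C:5](/C)[C:9](=C)N=C`, is an open chain. In it, C5 bears a methyl group, a double bond to a nitrogen that carries a hydrogen, and a single bond to C9. A double bond joins C9 to a terminal methylene, and a single bond joins it to a nitrogen, which carries a double bond to a second methylene. This reactant has no oxygen on C5 and no hydrogen on C9. O3-H3 breaks and C5-C9 breaks, and the chain parts into two fragments. C9-H3 forms and C5-O3 forms in the same step. What is new in the product `C=[CH:9]N=C` is the C9-H3 bond: C9 now bears the former H3, the methylene and the nitrogen. What is new in the product `[H]/N=[C:5](/C)[O:3]C` is the C5-O3 bond: C5 now bears O3 in place of C9, and O3 bears C5 and the methyl group.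

The two barriers told here count from the separated molecules; in this class two molecules meet at the saddle point; all at B3LYP-D3(BJ)/def2-SVP, geometries and harmonic frequencies too, as ideal gases at 298.15 K and 1 atm each. A free energy of activation holds more than the electronic barrier: the changes in zero-point energy and thermal enthalpy, and the entropy change times minus the temperature. This step's barrier is 67.0 kcal/mol in electronic energy and 74.0 kcal/mol in free energy: a correction of +7.0 kcal/mol. Two molecules become one unit at the saddle point, so free motion turns into vibration: the entropy term alone comes to +10.9 kcal/mol. 66 of this class's steps give a median correction of +7.8 kcal/mol; their middle four fifths span +6.5 kcal/mol to +9.8 kcal/mol; the step told here lies inside that range. A margin of 2.0 kcal/mol around the electronic barrier plus 7.8 kcal/mol took in at least four in five of these steps: keep it for a further step. For this step the sum is 74.8 kcal/mol, the computed barrier 74.0 kcal/mol: a gap of 0.8 kcal/mol, inside the margin. On the same geometries the more reliable ωB97M-V/def2-TZVP gives this step an electronic barrier of 76.5 kcal/mol.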